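`Cl[C:4]1=[CH:2][CH:7]=[CH:3]CC1.N#C[C:5]#[C:1]C#N>>N#C[C:5]1=[C:1](C#N)[C@@H:3]2CC[C@@:4]1(Cl)[CH:2]=[CH:7]2`

`N#C[C:4]1=[CH:2][CH:7]=[CH:3]CC1.N#C[C:5]#[C:1]C#N>>N#C[C@@:4]12CC[C@@H:3]([CH:7]=[CH:2]1)[C:1](C#N)=[C:5]2C#N`

The two reactions drawn here belong to one class: read from left to right, each is a Diels-Alder reaction with an alkyne as the dienophile.

Same in both: the alkyne partner, with C5 and C1 joined by the triple bond and one cyano group on each of them. Also the same is the skeleton of the diene partner, a six-membered carbon ring with double bonds C4-C2 and C7-C3, linked by the single bond C2-C7, and two methylene groups closing the ring between C3 and C4. The diene ends are C4 and C3. Two new bonds form, C4-C5 and C3-C1, and no bond breaks outright. C4-C2 and C7-C3 drop to single bonds, C2-C7 rises to a double bond, and C5-C1 goes from triple to double.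

The one change: C4 carries a chloro group in the chloro member and a cyano group in the cyano member. That group sits directly on a reacting atom, the diene end that takes on the new bond C4-C5. C3, the other diene end, carries a hydrogen in both members.

Each product is a bicycle with bridgeheads C4 and C3, tied by three two-carbon bridges: C2 and C7, C5 and C1 with their two cyano groups, and the methylene pair. The changed group stays on bridgehead C4.

Every barrier below is an electronic energy at B3LYP-D3(BJ)/def2-SVP; no lower barrier is named where the two lie within 1.0 kcal/mol; each structure is the one optimised in the gas phase, with the solvent model added by a single-point calculation; for either member a barrier is the height above the separated molecules.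

In the gas phase, the chloro member has a barrier of 9.7 kcal/mol and the cyano member one of 14.3 kcal/mol; the gap is 4.6 kcal/mol, and the lower barrier is the chloro member's.

In a conductor-like polarizable continuum model of toluene the calculation gives 8.1 kcal/mol for the chloro member and 12.7 kcal/mol for the cyano member; the chloro member's is the lower by 4.6 kcal/mol.

Set against the gas phase, the conductor-like model of toluene moves the chloro member's barrier by -1.6 kcal/mol and the cyano member's by -1.6 kcal/mol: taken as the cyano member's barrier less the chloro member's, the gap is +4.6 kcal/mol before the change and after, the same to the tenth.

Over 95 counted pairs, made of 130 reactions of this class, a single barrier moves by a median of 0.5 kcal/mol, the gap of a pair by a median of 0.2 kcal/mol, signs left aside; eight of ten gaps stay within 0.4 kcal/mol; the order that is called in the gas phase, in 60 pairs, stands in the conductor-like model of toluene in 58, is turned round in none and is too close to call in 2; this pair is among those counted.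

With a further pair of the class in view, the estimate of the gap in the conductor-like model of toluene is the gap in the gas phase, to within 0.4 kcal/mol in eight cases of ten; a barrier by itself moves by 0.5 kcal/mol in the median, at least twice as far as a gap (0.2 kcal/mol); none of these numbers says how accurate the continuum model is.

Here the gap moves by 0.0 kcal/mol, which is within the allowance of 0.4 kcal/mol; the chloro member has the lower barrier in the gas phase and in the conductor-like model of toluene alike: the order holds.

How often such an estimate holds was counted on some computed cases of the class; for further cases it may hold less often.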